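Methyl groups stand on or next to the reacting atoms of this step, as its structures show: `[H]/[N:5]=[CH:8]/C.N=[C:1]=[CH:7][CH3:9]>>[H]/N=[C:1](/[CH:7]=[CH2:9])[CH:8](C)[NH2:5]`. By its class are meant the steps of two public data sets, computed anew, that share its pattern of bonds formed, broken and changed in order between the same elements.

What are the two molecules? One, `[H]/[N:5]=[CH:8]/C`, is the imine of acetaldehyde. Its C8 carries a methyl group and one hydrogen and is joined by a double bond to N5, which carries one hydrogen. The other, `N=[C:1]=[CH:7][CH3:9]`, is a ketenimine. Its C1 stands between two double bonds, one to a nitrogen that carries one hydrogen and one to C7. C7 carries one hydrogen and is joined to C9, the carbon of a methyl group. H9 is one of the three hydrogens on C9.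

Which bonds form and which break? Two bonds form: C8-C1 joins the two carbon skeletons, and N5-H9 gives N5 a second hydrogen. One bond breaks: C9-H9 is lost from the methyl group, and H9 passes from C9 to N5.

What happens to the double bonds? C1-C7 drops to a single bond, C7-C9 rises to a double bond, and C8-N5 drops to a single bond.

How are the reacting atoms linked at the saddle point? There they form a ring of six atoms, running through C1, C7, C9, H9, N5 and C8.

What stays untouched? The double bond from C1 to its nitrogen remains, as does the methyl group on C8.

What is new in the product, `[H]/N=[C:1](/[CH:7]=[CH2:9])[CH:8](C)[NH2:5]`? C1 now bears a vinyl group made of C7 and C9, and C8 now bears an amino group, with N5 at its centre.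

Gas phase, electronic energies, barriers from the separated molecules; the geometries come from B3LYP-D3(BJ)/def2-SVP. At M06-2X/def2-TZVP this step's barrier is 37.8 kcal/mol, at ωB97M-V/def2-TZVP 39.4 kcal/mol: a move by +1.6 kcal/mol. In its class, 52 steps computed alike, the same change comes to +1.4 kcal/mol in the median and to between +0.3 kcal/mol and +2.1 kcal/mol in eight of ten: this step lies inside that span. The barrier at M06-2X/def2-TZVP with the class's median added came within 1.1 kcal/mol of the barrier at ωB97M-V/def2-TZVP in eight of ten or more of these steps: allow for as much on a next step of the class. For this step too the sum came within the allowance: 39.2 kcal/mol, 0.2 kcal/mol from its barrier at ωB97M-V/def2-TZVP; taken as it is, the barrier at M06-2X/def2-TZVP misses that at ωB97M-V/def2-TZVP by 1.6 kcal/mol; this step is itself among the 52 steps counted.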